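Question: what is the barrier of the step `FC(F)(F)/[CH:3]=[CH:7]/[CH:8]=[CH2:2].Fc1c(F)c(F)c(C[CH:9]=[O:4])c(F)c1F>>Fc1c(F)c(F)c(C[C@H:9]2[CH2:2][CH:8]=[CH:7][C@@H:3](C(F)(F)F)[O:4]2)c(F)c1F`, and on what does the quoted number depend?

Two bonds have to be made, C2-C9 and C3-O4, and the drawing has none that breaks outright. C9-O4 drops to a single bond. C7-C3 drops to a single bond, and so does C2-C8, while C8-C7 rises to a double bond. The product holds a ring of six atoms, namely O4, C3, C7, C8, C2 and C9, with the trifluoromethyl group on C3 and the pentafluorophenylmethyl group on C9. As drawn, from left to right, this step is a hetero-Diels-Alder reaction of a diene with a heterodienophile. At the transition state the reacting atoms form a ring of six atoms, and its shape is endo.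

Three questions are open. How high does the saddle point lie? From which starting point is that height counted? How far does the number move when other levels are applied to the same geometries?

The setting, unless another is named: electronic energy, ωB97M-V/def2-TZVP//B3LYP-D3(BJ)/def2-SVP, the gas phase, with a barrier measured from the separated molecules. For the saddle point of this step, the calculation finds a 25.2 kcal/mol barrier in electronic energy above the separated molecules at ωB97M-V/def2-TZVP//B3LYP-D3(BJ)/def2-SVP in the gas phase.

The two molecules apart are one possible zero. The path itself begins at a minimum, the complex that the two partners form, and that minimum is a starting point of its own. Referred to it, the same saddle point stands at a 32.0 kcal/mol barrier in electronic energy above the complex of the two partners at ωB97M-V/def2-TZVP//B3LYP-D3(BJ)/def2-SVP in the gas phase. How far apart do the two zeros lie? Counted from the complex of the two partners the barrier in electronic energy at B3LYP-D3(BJ)/def2-SVP in the gas phase is 10.5 kcal/mol higher than counted from the separated molecules. The depth of the complex is no sharp number here: in a double-zeta basis close partners borrow each other's basis functions, and that lowers both the complex and the transition state by a few kcal/mol against the separated molecules.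

Now the level of theory, with the structures held fixed. What does each level give? One set of structures, the saddle point and the minima on both sides as optimised at B3LYP-D3(BJ)/def2-SVP, gives a barrier in electronic energy above the separated molecules in the gas phase of 17.6 kcal/mol at B3LYP-D3(BJ)/def2-SVP, 16.7 kcal/mol at B3LYP-D3(BJ)/6-31G(d), 25.5 kcal/mol at M06-2X/def2-TZVP, 16.3 kcal/mol at PBE0-D3(BJ)/def2-SVP and 25.2 kcal/mol at ωB97M-V/def2-TZVP. How far does each of three levels move the number from the value of the level that produced the geometries? Taking them in turn, set against B3LYP-D3(BJ)/def2-SVP, B3LYP-D3(BJ)/6-31G(d)//B3LYP-D3(BJ)/def2-SVP moves the barrier, counted from the separated molecules, by 0.9 kcal/mol: the two values count as about the same; both barriers are in electronic energy in the gas phase. Next, set against B3LYP-D3(BJ)/def2-SVP, M06-2X/def2-TZVP//B3LYP-D3(BJ)/def2-SVP raises the barrier, counted from the separated molecules, by 7.9 kcal/mol; both barriers are in electronic energy in the gas phase. Finally, set against B3LYP-D3(BJ)/def2-SVP, PBE0-D3(BJ)/def2-SVP//B3LYP-D3(BJ)/def2-SVP lowers the barrier, counted from the separated molecules, by 1.3 kcal/mol; both barriers are in electronic energy in the gas phase.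

Where does the step lead? The step has a -18.0 kcal/mol reaction energy in electronic energy between the minima at the two ends of the path at ωB97M-V/def2-TZVP//B3LYP-D3(BJ)/def2-SVP in the gas phase. The path shows a -15.0 kcal/mol reaction energy in electronic energy between the minima at the two ends of the path at B3LYP-D3(BJ)/def2-SVP in the gas phase.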